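The bonds to be made and broken are read off the reaction as drawn: `C=C/[CH:7]=[CH:3]\[CH:1]=[CH:2]/[C:4](C)=[O:9]>>C=C[C@H:7]1[CH:3]=[CH:1][CH:2]=[C:4](C)[O:9]1`. As drawn, from left to right, this step is a 6 pi electrocyclic ring closure. The left side is an open-chain methyl ketone whose carbonyl group, C4-O9, is joined through C2 to a chain of three carbon-carbon double bonds, with both C1-C2 and C7-C3 drawn cis. The right side is a pyran, a six-membered ring of O9, C7, C3, C1, C2 and C4. C7-O9 is the new bond, and it closes this ring. No pair of atoms loses its bond outright. C4-O9 drops to a single bond. C7-C3 drops to a single bond. C1-C2 drops to a single bond. C3-C1 rises to a double bond. C2-C4 rises to a double bond. C7 carries a hydrogen and a vinyl group, and in the product it is a stereocentre, drawn as one configuration. C4 carries the methyl group. O9 has no substituent beyond its ring bonds to C4 and C7. All energies are electronic energies in the gas phase; the geometries come from B3LYP-D3(BJ)/def2-SVP and stay the same at both levels; a reaction energy is the difference between the reactant and the product, each at its lowest located minimum. At B3LYP-D3(BJ)/def2-SVP this step's reaction energy is 5.3 kcal/mol; at B3LYP-D3(BJ)/def2-TZVP it is 7.3 kcal/mol; the shift is +2.0 kcal/mol. Among the 178 steps counted for this class, the shift has a median of +2.9 kcal/mol, eight of ten from +2.0 kcal/mol to +3.5 kcal/mol; this step is among those counted and lies at the lower end of that span. For a further step in this class, add 2.9 kcal/mol to its reaction energy at B3LYP-D3(BJ)/def2-SVP to estimate the one at B3LYP-D3(BJ)/def2-TZVP, allowing 0.9 kcal/mol (how far that span reaches from its median); it is the shift's spread that the margin measures: how near either level comes to the true value is another matter. For this step the rule yields 5.3 kcal/mol plus 2.9 kcal/mol, that is 8.2 kcal/mol, where B3LYP-D3(BJ)/def2-TZVP gives 7.3 kcal/mol; the difference, 0.9 kcal/mol, is inside the margin.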